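The reactant `N1[C@@H:1]2[CH:3]=[CH:4][CH2:6][C@H:7]12` is a fused bicycle. A three-membered ring made of the nitrogen atom, C1 and C7 shares the edge C1-C7 with a five-membered carbon ring. In that carbon ring C1 is joined to C3, a double bond links C3 and C4, C4 is joined to the methylene carbon C6, and C6 is joined to C7. H6 is one of the two hydrogen atoms on C6. The nitrogen atom carries one hydrogen and is bonded to both C1 and C7. The product `N1[CH:1]=[CH:3][CH:4]=[CH:6][CH2:7]1` is a single six-membered ring in which nitrogen still sits between C1 and C7. Reading one drawing against the other gives the changes. C1-C7 breaks. C6-H6 breaks. C7-H6 forms, which makes C7 a methylene carbon. C3-C1 rises to a double bond, C4-C3 drops to a single bond, and C6-C4 rises to a double bond, so that a conjugated diene runs from C1 to C6.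

From the structures alone, the forecaster reasoned that opening the shared edge is the costly event. It reasoned that the neighbouring double bond would ease this opening through conjugation with C1. The forecaster argued that H6 could not usefully move until C7 had given up its bond to C1, so it expected C1-C7 to change before C7-H6. The motion was therefore expected to run in two stages over a single saddle point. The forecaster concluded that the transition state should be late, since the hydrogen transfer would finish only afterwards. For the height, the forecaster judged that the opening would stay costly and that the hydrogen shift would add to the cost at the saddle point.

Following the path calls for two conventions. On bonding, by bond order is meant the Wiberg bond order in the IAO basis. On energies, energies are given in electronic energy at B3LYP-D3(BJ)/def2-SVP in the gas phase, unless something else is named, and a barrier is counted from the minimum at the reactant end of the path.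

The place to look at the middle of the stretch is the shared edge and the position of H6 between its two carbon atoms: at 49% of the stretch of the path in which the bonds change the electronic energy at B3LYP-D3(BJ)/def2-SVP in the gas phase is 44.8 kcal/mol above the minimum at the reactant end of the path, with C7-H6 at 1.82 Å (bond order 0.06), C6-H6 at 1.13 Å (0.82), C1-C7 at 2.14 Å (0.51). What remains to be located is the top of the profile, and the transition state comes at 66% of the stretch of the path in which the bonds change. The reacting atoms form a ring of six atoms there. The height of this saddle point is a barrier in electronic energy above the minimum at the reactant end of the path at B3LYP-D3(BJ)/def2-SVP in the gas phase that comes to 52.9 kcal/mol; on the same geometries, the second level yields a barrier in electronic energy above the minimum at the reactant end of the path at ωB97M-V/def2-TZVP//B3LYP-D3(BJ)/def2-SVP in the gas phase that comes to 59.3 kcal/mol. Against that height, the blind forecast of 42.0 kcal/mol for the barrier in electronic energy above the minimum at the reactant end of the path at B3LYP-D3(BJ)/def2-SVP in the gas phase lies 10.9 kcal/mol under the calculated value.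

Beyond the saddle point the atom to watch is H6, now between C6 and C7: at 77% of the stretch of the path in which the bonds change the electronic energy at B3LYP-D3(BJ)/def2-SVP in the gas phase is 46.7 kcal/mol above the minimum at the reactant end of the path, with C7-H6 at 1.29 Å (bond order 0.57), C6-H6 at 1.34 Å (0.33), C1-C7 at 2.23 Å (0.14).

The sequence of the bond changes can be read from the points at which each bond passes the middle of its own change. For the ring bond, C1-C7 reaches half of its change at 52% of the stretch of the path in which the bonds change; for the new bond to hydrogen, C7-H6 reaches half of its change at 74% of that stretch. As to the sequence, the blind forecast that C1-C7 would change before C7-H6 along the path holds: along the path C7-H6 lags behind C1-C7. The forecast that the path would run in two stages does not hold: along the path the bonds change in one stage. Concerning the place of the saddle point, the forecast that the transition state would be late does not hold: judged by how far the bond changes have come, the transition state is central.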